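The question is which bonds change in the step `C[C:1]#[N+:3][N-:8][C:2](c1ccc(Br)cc1)=[CH2:5]>>C[C:1]1=[N:3][N:8]=[C:2](c2ccc(Br)cc2)[CH2:5]1`, and what reaction energy the step has. The labelled atoms form one open chain, C1, N3, N8, C2, C5, with a methyl group on C1 at one end and a para-bromophenyl group on C2, next to the terminal methylene C5. The step drawn here, read from left to right, is a 1,5-electrocyclisation of an N-vinyl nitrile imine.

The reactant is an open-chain molecule, neutral overall, with a formal positive charge on N3 and a formal negative charge on N8. It has C1-N3 drawn as a triple bond, N8-C2 as a single bond and C2-C5 as a double bond. The product is a neutral ring of five atoms with no formal charges, two of its atoms being the adjacent nitrogens N3 and N8. The one new bond on the product side is C1-C5, which forms between the two ends of the chain and closes the ring. The drawing shows no bond gone outright between any two atoms. C1-N3 is drawn as a double bond in the product, N8-C2 rises to a double bond, and C2-C5 drops to a single bond. C5, the terminal methylene of the reactant, is in the product a ring methylene, the one ring atom that carries no double bond.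

The class is one in which one molecule becomes another; the geometries, the harmonic frequencies and the energies all come from one level, B3LYP-D3(BJ)/def2-SVP in the gas phase; both reaction energies are differences between the reactant and the product, each at its lowest located minimum, product side less reactant side; free energies are for ideal gases at 298.15 K, each species at 1 atm. In electronic energy the reaction energy is -41.3 kcal/mol, in free energy -37.3 kcal/mol: this step's correction comes to +4.0 kcal/mol. The correction splits into +0.6 kcal/mol from zero-point energy and thermal enthalpy and +3.4 kcal/mol from the entropy term. Whatever the class, over 14,077 computed steps in which one molecule becomes another, the largest with 26 non-hydrogen atoms, the corrections centre on a median of 0.0 kcal/mol, with four in five between -1.7 kcal/mol and +2.8 kcal/mol; a step of an unknown class can go by its electronic reaction energy alone, give or take 2.8 kcal/mol. In this class by itself 133 steps are counted: a median correction of +3.5 kcal/mol, with four in five from +2.4 kcal/mol to +4.0 kcal/mol; this step lies at the upper end of that range. The class's rule gives a further step's reaction energy in free energy as its electronic reaction energy plus 3.5 kcal/mol, give or take 1.1 kcal/mol, as far as that range reaches from the median; such a margin covers the correction alone and says nothing of how accurate either reaction energy is. Here the rule by the count of molecules leaves -41.3 kcal/mol as it stands, and the calculation gives -37.3 kcal/mol: a gap of 4.0 kcal/mol, outside that rule's margin of 2.8 kcal/mol. By the class's rule the estimate is -41.3 kcal/mol plus 3.5 kcal/mol, or -37.8 kcal/mol: a gap of 0.5 kcal/mol to the computed -37.3 kcal/mol, inside that rule's margin of 1.1 kcal/mol; the nearer estimate is the class's. This step's electronic reaction energy is better taken from ωB97M-V/def2-TZVP, which on the same geometries gives -51.7 kcal/mol.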